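`C[C:1]1=[C:7](F)[CH2:8][S:5](=O)(=O)[CH2:6]1`

What happens to the barrier for losing sulfur dioxide from this ring when the fluoro group on C7 is replaced by a 3-chlorophenyl group?

Begin with what the drawing tells you. The ring in `C[C:1]1=[C:7](F)[CH2:8][S:5](=O)(=O)[CH2:6]1` has five atoms. A methyl group sits on C1, the varied group sits on C7, and the sulfur S5 stands between the methylene carbons C6 and C8. The 3-chlorophenyl partner, `CC1=C(c2cccc(Cl)c2)CS(=O)(=O)C1`, differs in that one group alone. For the fluoro member the step is `C[C:1]1=[C:7](F)[CH2:8][S:5](=O)(=O)[CH2:6]1>>C[C:1]([C:7](F)=[CH2:8])=[CH2:6].O=[S:5]=O`. Here C8-S5 and C6-S5 break. C8-C7 rises to a double bond, C1-C6 rises to a double bond, and C7-C1 drops to a single bond. The changed group stands on C7, in the middle of that shift, and next to C8, which loses its bond to S5.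

The forecaster reasoned that the aryl ring would conjugate with the growing diene. It reasoned that this overlap would favour the delocalized transition state over the alkene of the reactant. The forecaster thought that fluorine would extend no conjugation and would be unfavourable on C7. The forecaster concluded that the 3-chlorophenyl member would have the lower barrier, and it guessed a size for the gap.

Unless something else is named, an energy here is an electronic energy at ωB97M-V/def2-TZVP on geometries from B3LYP-D3(BJ)/def2-SVP in the gas phase, and a barrier is counted from the reactant at its lowest located minimum. On the direction of the effect, the blind forecast that the 3-chlorophenyl member would have the lower barrier does not hold: the barrier in electronic energy above the reactant at its lowest located minimum at ωB97M-V/def2-TZVP//B3LYP-D3(BJ)/def2-SVP in the gas phase for the 3-chlorophenyl member, 35.1 kcal/mol, is higher than that for the fluoro member, 33.9 kcal/mol. The blind forecast of 1.5 kcal/mol for the gap by which the 3-chlorophenyl member would lie below the other, both barriers taken in electronic energy above the reactant at its lowest located minimum at ωB97M-V/def2-TZVP//B3LYP-D3(BJ)/def2-SVP in the gas phase, came out 2.7 kcal/mol too large. In the calculation, the barrier in electronic energy above the reactant at its lowest located minimum at ωB97M-V/def2-TZVP//B3LYP-D3(BJ)/def2-SVP in the gas phase of the 3-chlorophenyl member lies 1.2 kcal/mol above that of the fluoro member. For comparison, the barrier in electronic energy above the reactant at its lowest located minimum at B3LYP-D3(BJ)/def2-SVP in the gas phase for the fluoro member, 20.0 kcal/mol, and that for the 3-chlorophenyl member, 20.5 kcal/mol, are about the same.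

Now look inside each transition state. The bond orders are of Wiberg's kind, in the IAO basis and the charges are IAO charges, at B3LYP-D3(BJ)/def2-SVP. The group on C7 stands beside C8. The next bond to ask about is C8-S5. C8-S5 at the transition state of the fluoro member, 2.22 Å, is longer than that bond at the transition state of the 3-chlorophenyl member, 2.18 Å. The other bond that breaks is C6-S5. C6-S5 at the transition state of the 3-chlorophenyl member, 2.43 Å, is longer than that bond at the transition state of the fluoro member, 2.35 Å. Read within each member, C6-S5 at the transition state of the fluoro member, 2.35 Å, is longer than C8-S5, 2.22 Å, and C8-S5 at the transition state of the 3-chlorophenyl member, 2.18 Å, is shorter than C6-S5, 2.43 Å. As for the place of the saddle point on the path, the transition state is central in both members.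

The step ends in a diene and sulfur dioxide: the reaction energy in electronic energy between the separate, relaxed molecules of the two sides at ωB97M-V/def2-TZVP//B3LYP-D3(BJ)/def2-SVP in the gas phase for the 3-chlorophenyl member, 19.3 kcal/mol, is higher than that for the fluoro member, 15.1 kcal/mol.

Turning to the charges, the two members are about the same in the charge on C6 and the charge on S5, all at the transition state. C8 is the atom beside the changed group, and there the charge on C8 at the transition state of the 3-chlorophenyl member, -0.34 e, is more positive than that at the transition state of the fluoro member, -0.39 e.

Does the charge on C8 at the transition state go along with the barrier in this pair?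

In this pair the lower barrier in electronic energy above the reactant at its lowest located minimum at ωB97M-V/def2-TZVP//B3LYP-D3(BJ)/def2-SVP in the gas phase goes with the more negative charge on C8 at the transition state.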